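A: The forecaster thought at once of a ring contraction. The starting ring is `C[c:6]1[nH][c:8](=O)[n:5](O)[c:4]1O`, five atoms, with C8 as the carbonyl carbon held between two nitrogens. The product is `C[C@@:6]1(/[C:4](O)=[N:5]/O)N[C:8]1=O`, a three-membered ring with a side chain on C6.

B: Which bonds does the drawing require?

A: N5-C8 breaks and C8-C6 forms. C8 leaves N5 and lands on C6, which carries the methyl group and becomes a carbon with four single bonds. C4 and N5 end up outside the ring, each still with its hydroxy group.

B: And what did the forecaster make of the cost?

A: The forecaster reasoned that the flat starting ring holds C8 very comfortably between its two nitrogens and the oxygen. It reasoned that the small lactam ring of the product would be a poor exchange for that. The forecaster judged that the new side chain would give back only some of the loss. The step was therefore expected to run strongly upward in energy.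

B: From which it inferred the position of the saddle point?

A: Yes. The forecaster argued that a step so costly should have a late transition state, close to the product in shape. It expected the new bond to be largely made there and the old one largely broken. The two guessed lengths were chosen on that reasoning, and the guessed barrier was meant for the opening of a well-held amide bond to build a three-membered lactam.

B: Then the geometry. What does the calculation give at the saddle point?

A: The reacting atoms form a ring of four atoms, and the calculation gives lengths of 2.12 Å for C8-C6 and 2.35 Å for N5-C8 at the transition state. For scale, it gives N5-C8 at 1.41 Å at the reactant end of the path and C8-C6 at 1.50 Å at the product end of the path.

B: How far along is each bond?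

A: A convention is needed here: by bond order is meant the Wiberg bond order in the IAO basis, by charge the IAO charge. The calculation finds that N5-C8 has made 85% of its change in bond order at the transition state, while C8-C6 has made 29% of its change in bond order. The orders themselves are N5-C8 with a bond order of 0.17 and C8-C6 with a bond order of 0.26.

B: Is there a pause between the two events?

A: According to the calculation, along the path the bonds change in one stage, and along the path N5-C8 changes before C8-C6. As an overall measure, on average the two forming and breaking bonds stand at 57% of their change in bond order at the transition state.

B: What happens to N5 as it is released?

A: The calculation puts -0.05 e on N5 at the reactant end of the path and -0.26 e on N5 at the transition state.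

B: Now the energy. Under which convention?

A: One sentence on that: unless something else is named, an energy here is an electronic energy at B3LYP-D3(BJ)/def2-SVP in the gas phase, and a barrier is counted from the minimum at the reactant end of the path. The calculation gives a 64.4 kcal/mol barrier in electronic energy above the minimum at the reactant end of the path at B3LYP-D3(BJ)/def2-SVP in the gas phase. For the step as a whole it gives a reaction energy of 31.5 kcal/mol in electronic energy between the minima at the two ends of the path at B3LYP-D3(BJ)/def2-SVP in the gas phase.

B: Let us go through the guesses one at a time. The height?

A: On the height, the blind forecast of 55.0 kcal/mol for the barrier in electronic energy above the minimum at the reactant end of the path at B3LYP-D3(BJ)/def2-SVP in the gas phase came out 9.4 kcal/mol too low.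

B: The place of the saddle point on the path?

A: On that item, the blind forecast that the transition state would be late does not hold: the saddle point is central.

B: The forming bond?

A: For its length, the blind forecast of 1.85 Å for C8-C6 at the transition state came out 0.27 Å too short.

B: And the breaking bond?

A: There, the forecast of 2.00 Å for N5-C8 came out 0.35 Å too short.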